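`O=c1o[cH:4][cH:2][cH:3][cH:6]1.CC/[CH:9]=[CH:7]/[N+](=O)[O-]>>CC[C@H:9]1[C@@H:6]2C(=O)O[C@@H:4]([CH:2]=[CH:3]2)[C@@H:7]1[N+](=O)[O-]`

`O=c1o[cH:4][cH:2][cH:3][cH:6]1.CO/[CH:9]=[CH:7]/[N+](=O)[O-]>>CO[C@H:9]1[C@@H:6]2C(=O)O[C@@H:4]([CH:2]=[CH:3]2)[C@@H:7]1[N+](=O)[O-]`

The two reactions drawn here belong to one class: read from left to right, each is a Diels-Alder reaction of a 2-pyrone with an alkene.

Common to both reactions is the pyrone, a six-membered ring of five carbons and one oxygen, with a carbonyl group on the ring carbon next to that oxygen. Its diene runs through C6, C3, C2 and C4: C4 is bonded to the ring oxygen, and C6 to the carbonyl carbon. Common to both as well is the nitro group on C7, one of the two alkene carbons. Two bonds form, C6-C9 and C4-C7, and no bond breaks. C6-C3 and C2-C4 drop to single bonds, C3-C2 rises to a double bond, and C9-C7 drops to a single bond. The one group that is changed stands on C9: the ethyl member has an ethyl group there, and the methoxy member has a methoxy group, bonded through its oxygen. C9 is itself a reacting atom, the one that receives the bond from C6. Each product is a bridged bicyclic lactone. Its bridgeheads C4 and C6 are linked by the ester unit, by the double bond between C3 and C2, and by C7 and C9, which keep the nitro group and the changed group respectively.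

Which barrier is the lower is said only for gaps over 1.0 kcal/mol; one set of geometries, from B3LYP-D3(BJ)/def2-SVP, serves both kinds of energy, and the harmonic frequencies come from there too; a barrier means, for both members, the height above the separated molecules; the level B3LYP-D3(BJ)/def2-SVP and the gas phase apply to every barrier here; the free energies are for 298.15 K, each molecule taken as an ideal gas at 1 atm; at the saddle point the two molecules move as one: of two molecules' translation and rotation only one molecule's is left, and the free energy counts that loss where the electronic energy does not.

In electronic energy, the ethyl member has a barrier of 16.5 kcal/mol and the methoxy member one of 19.0 kcal/mol; between the two lies a gap of 2.5 kcal/mol, the ethyl member being the lower.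

For the ethyl member the barrier in free energy is 31.7 kcal/mol, for the methoxy member it is 33.1 kcal/mol: the ethyl member has the lower barrier, by 1.4 kcal/mol.

Between electronic energy and free energy the two barriers move by +15.2 kcal/mol (the ethyl member) and +14.1 kcal/mol (the methoxy member); taken as the methoxy member's barrier less the ethyl member's, the gap is +2.5 kcal/mol in electronic energy and +1.4 kcal/mol in free energy, a move of 1.1 kcal/mol.

With 183 pairs of 132 reactions of this class counted, the median size of a barrier's move is 15.0 kcal/mol, that of a gap's move 0.4 kcal/mol; 0.7 kcal/mol or less is the move of eight gaps in ten; among the 132 pairs with a called gap in electronic energy the order is the same in free energy for 119, the other way round for 1 and too close to call for 12; this pair is one of those counted.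

Turning to a further pair of the class, the gap in free energy is estimated as the gap in electronic energy, plus or minus 0.7 kcal/mol in eight cases of ten; the barriers themselves move at least twice as far: 15.0 kcal/mol in the median against 0.4 kcal/mol; these numbers are on the change of the kind of energy alone, not on how true the harmonic treatment is.

For this pair the gap's move is 1.1 kcal/mol: beyond the 0.7 kcal/mol that covers eight cases of ten; the ethyl member has the lower barrier in electronic energy and in free energy alike: the order holds.

How often such an estimate holds was counted on some computed cases of the class; for further cases it may hold less often.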